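What happens, bond by bond, in this step, `CC(C)(C)[C@@H:2]1[CH2:4][C:9](=O)[O:3]1>>CC(C)(C)[CH:2]=[O:3].O=[C:9]=[CH2:4]`, and what correction belongs to its reaction energy?

Let us begin with the bonds that have to go: C4-C2 and O3-C9 both break, and they are opposite edges of the ring. As drawn, from left to right, this step is a [2+2] cycloreversion of a beta-lactone to a ketene and a carbonyl compound. On the left stands one molecule, `CC(C)(C)[C@@H:2]1[CH2:4][C:9](=O)[O:3]1`, a four-membered ring of three carbons and one oxygen. On the right stand two molecules, the aldehyde `CC(C)(C)[CH:2]=[O:3]` and the ketene `[CH2:4]=[C:9]=O`. C2-O3, a single bond in the ring, rises to a double bond in the aldehyde, and C4-C9, also a single bond in the ring, rises to a double bond in the ketene. The tert-butyl group stands on C2, which is a stereocentre on the left and the carbonyl carbon of the aldehyde on the right. C4 is a methylene carbon, and C9 is the carbonyl carbon of the lactone; in the ketene, C9 is the central carbon, with C4 as its methylene end.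

A reaction energy here is the product side's energy less the reactant side's, taken between the separate, relaxed molecules of the two sides; the geometries, the harmonic frequencies and the energies all come from one level, B3LYP-D3(BJ)/def2-SVP in the gas phase; the class is one in which one molecule becomes two. This step's reaction energy: 31.1 kcal/mol in electronic energy, 25.3 kcal/mol with zero-point energy; the correction is -5.8 kcal/mol. Zero-point energy is what vibrations hold even at absolute zero; one molecule ends as two, so some vibrations have turned into free motion, and the product side holds less zero-point energy. Leaving the class aside and counting all 8,144 computed steps in which one molecule becomes two, none larger than 24 non-hydrogen atoms, the median correction is -3.8 kcal/mol, four in five from -5.0 kcal/mol to -2.4 kcal/mol; where no class is known, take 3.8 kcal/mol off the electronic reaction energy and keep a margin of 1.4 kcal/mol. In this class by itself 167 steps are counted: a median correction of -5.1 kcal/mol, with four in five from -5.8 kcal/mol to -4.6 kcal/mol; the step told here stands at the lower end of that range. The finer rule puts the reaction energy with zero-point energy of a further step of the class at its electronic reaction energy less 5.1 kcal/mol, margin 0.7 kcal/mol, that range's farthest reach from its median; the two margins come from how far the corrections scatter; the error of the level itself is in neither. The coarser rule, worked on this step, gives 27.3 kcal/mol where the calculation has 25.3 kcal/mol: 2.0 kcal/mol apart, outside the coarser rule's margin of 1.4 kcal/mol. Worked with the class's median, 31.1 kcal/mol less 5.1 kcal/mol comes to 26.0 kcal/mol, 0.7 kcal/mol from the computed 25.3 kcal/mol, inside the class's margin of 0.7 kcal/mol; the nearer estimate is the class's.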